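Which bonds change in the step `CCC[C:8]1=[CH:4][CH2:9][O:6][S@@:2](=O)[CH2:1]1>>CCC[C:8]([CH:4]=[CH2:9])=[CH2:1].O=[S:2]=[O:6]`, and between which labelled atoms?

A propyl chain sits on C8 of the reactant `CCC[C:8]1=[CH:4][CH2:9][O:6][S@@:2](=O)[CH2:1]1`, a six-membered ring that holds a carbon-carbon double bond between C8 and C4, with one hydrogen on C4. C8 is also bonded to the methylene carbon C1, which links it to S2, and C4 is also bonded to the methylene carbon C9, which links it to O6. O6 joins S2 and closes the ring. S2 carries a second oxygen outside the ring, doubly bonded, and is drawn with a defined configuration. As drawn, from left to right, this step is a retro-hetero-Diels-Alder loss of sulfur dioxide from a sultine to a diene.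

The product side holds two molecules. One is the open-chain diene `CCC[C:8]([CH:4]=[CH2:9])=[CH2:1]`, with methylene ends at C1 and C9 and the propyl chain on C8. The other is sulfur dioxide `O=[S:2]=[O:6]`, in which S2 bears O6 and the second oxygen. C1-S2 breaks, and C9-O6 breaks. No new pair of atoms is joined. C1-C8 rises to a double bond, C4-C9 rises to a double bond, and O6-S2 rises to a double bond. C8-C4 drops to a single bond.

Reaction energies are differences between the separate, relaxed molecules of the two sides; electronic energies in the gas phase are used throughout; one set of geometries, optimised at B3LYP-D3(BJ)/def2-SVP, serves both levels. This step's reaction energy is 12.2 kcal/mol at M06-2X/def2-TZVP and 10.0 kcal/mol at ωB97M-V/def2-TZVP; the shift is -2.2 kcal/mol. Among the 326 steps counted for this class, the same change of level shifts the reaction energy by -2.0 kcal/mol in the median, by -2.5 kcal/mol to -1.1 kcal/mol in eight of ten; this step is among those counted and lies inside that span. On a further step of the class, the estimate of the reaction energy at ωB97M-V/def2-TZVP is the value at M06-2X/def2-TZVP less 2.0 kcal/mol; the margin is 0.9 kcal/mol (how far the span above reaches from its median); the margin tells how well the one level can stand in for the other in this class, not how accurate either is. On this step: 12.2 kcal/mol less 2.0 kcal/mol gives 10.2 kcal/mol; at ωB97M-V/def2-TZVP the calculation gives 10.0 kcal/mol, a gap of 0.2 kcal/mol, inside the margin.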